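Start with the drawing. In `C[N+:2](=[CH2:9])[N-:6]C(=O)C(F)(F)F` the methylene carbon C9 is double-bonded to N2, and N2 carries a methyl group and the formal plus charge. N2 is joined to N6, which carries the formal minus charge and a trifluoroacetyl group. So the two reacting ends of this molecule are a bare methylene and an acylated nitrogen, with N2 between them. In `Clc1ccc([C:7]#[CH:1])cc1` the triple bond joins C7, which bears the chlorophenyl ring, to C1, the terminal carbon with its one hydrogen.

C9 and N6 each need a new partner, and C7 and C1 are the two on offer. That gives a fork with two pairings, and the ring that closes is five-membered either way.

One pairing is the substituted carbon at carbon path: `C[N+:2](=[CH2:9])[N-:6]C(=O)C(F)(F)F.Clc1ccc([C:7]#[CH:1])cc1>>C[N:2]1[CH2:9][C:7](c2ccc(Cl)cc2)=[CH:1][N:6]1C(=O)C(F)(F)F`. Here C9-C7 forms and N6-C1 forms. The product is `CN1CC(c2ccc(Cl)cc2)=CN1C(=O)C(F)(F)F`, with the ring-bearing carbon joined to the methylene and the hydrogen-bearing carbon joined to the acylated nitrogen.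

The other pairing is the substituted carbon at nitrogen path: `C[N+:2](=[CH2:9])[N-:6]C(=O)C(F)(F)F.Clc1ccc([C:7]#[CH:1])cc1>>C[N:2]1[CH2:9][CH:1]=[C:7](c2ccc(Cl)cc2)[N:6]1C(=O)C(F)(F)F`. Here C9-C1 forms and N6-C7 forms. The product is `C[N:2]1[CH2:9][CH:1]=[C:7](c2ccc(Cl)cc2)[N:6]1C(=O)C(F)(F)F`, where the chlorophenyl ring ends up on the carbon next to the acylated nitrogen. On both forks C9-N2 drops to a single bond and the C7-C1 triple bond drops to a double bond.

The forecaster reasoned that the trifluoroacetyl group would pull electron density strongly from N6 and, mistakenly, that this would leave the nucleophilic character mainly at C9; in an azomethine imine such as this one the nucleophilic end is the terminal nitrogen, N6. On that mistaken premise it reasoned that C9 would also carry the larger frontier-orbital lobe, though C9 does so only in the LUMO, not in the HOMO. The forecaster argued that conjugation of the aryl ring with C7 would give C1 the larger coefficient in both frontier orbitals. The forecaster thought that pairing the large lobe on C9 with the large lobe on C1 would give the better overlap. The forecaster expected that the substituted carbon at nitrogen path would have the lower barrier. The forecaster guessed a definite size for the gap between the two barriers as well.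

Unless the sentence names something else, read every energy as electronic energy at ωB97M-V/def2-TZVP on geometries from B3LYP-D3(BJ)/def2-SVP in the gas phase and every barrier as measured from the separated molecules. On the ordering of the two barriers: the blind forecast that the substituted carbon at nitrogen path would have the lower barrier holds: the barrier in electronic energy above the separated molecules at ωB97M-V/def2-TZVP//B3LYP-D3(BJ)/def2-SVP in the gas phase on the substituted carbon at carbon path, 13.2 kcal/mol, is higher than that on the substituted carbon at nitrogen path, 10.4 kcal/mol. The blind forecast of 3.0 kcal/mol for the gap by which the substituted carbon at nitrogen path would lie below the other, both barriers taken in electronic energy above the separated molecules at ωB97M-V/def2-TZVP//B3LYP-D3(BJ)/def2-SVP in the gas phase, came out 0.2 kcal/mol too large, which counts as a hit.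

Next, what the two saddle points look like. By bond order is meant the Wiberg bond order in the IAO basis, by charge the IAO charge, at B3LYP-D3(BJ)/def2-SVP. One saddle point shows 2.26 Å for C9-C7 and 2.19 Å for N6-C1 at the transition state of the substituted carbon at carbon path, and C9-C7 and N6-C1 are about equally far along at the transition state of the substituted carbon at carbon path. The other has 2.00 Å for C9-C1 and 2.93 Å for N6-C7 at the transition state of the substituted carbon at nitrogen path, and C9-C1 is further along than N6-C7 at the transition state of the substituted carbon at nitrogen path. The transition state is early in both paths.

Now the energies side by side. In the calculation, the barrier in electronic energy above the separated molecules at ωB97M-V/def2-TZVP//B3LYP-D3(BJ)/def2-SVP in the gas phase of the substituted carbon at carbon path lies 2.8 kcal/mol above that of the substituted carbon at nitrogen path. The substituted carbon at nitrogen path is favoured over the substituted carbon at carbon path, of the paths computed. On the product side, the reaction energy in electronic energy between the separate, relaxed molecules of the two sides at ωB97M-V/def2-TZVP//B3LYP-D3(BJ)/def2-SVP in the gas phase on the substituted carbon at nitrogen path, -58.3 kcal/mol, and that on the substituted carbon at carbon path, -58.4 kcal/mol, are about the same. The two paths also have a second pair of barriers: the barrier in electronic energy above the separated molecules at B3LYP-D3(BJ)/def2-SVP in the gas phase on the substituted carbon at nitrogen path, 2.0 kcal/mol, is lower than that on the substituted carbon at carbon path, 7.7 kcal/mol.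

Last come the charges on the reacting atoms, carbons to begin with. One saddle point has C9 with a charge of -0.13 e at the transition state of the substituted carbon at carbon path, along with C7 with a charge of -0.09 e and C1 with a charge of -0.14 e. The other has C9 with a charge of -0.15 e at the transition state of the substituted carbon at nitrogen path, along with C1 with a charge of -0.23 e and C7 with a charge of 0.03 e.

At N6 the two saddle points differ in the carbon that approaches: C1 in one, C7 in the other. The charge on N6 at the transition state of the substituted carbon at carbon path, -0.28 e, is more positive than that at the transition state of the substituted carbon at nitrogen path, -0.35 e. Does the charge on N6 at the transition state go along with the barrier in this pair?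

In this pair the lower barrier in electronic energy above the separated molecules at ωB97M-V/def2-TZVP//B3LYP-D3(BJ)/def2-SVP in the gas phase goes with the more negative charge on N6 at the transition state.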